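In `CC[C:7]#[N+:5][CH2-:2].C[C:8]#[C:6]c1ccccc1F>>CC[C:7]1=[N:5][CH2:2][C:8](C)=[C:6]1c1ccccc1F`, C7 carries an ethyl group and is bonded to N5, which bears the formal positive charge. N5 is also bonded to C2, a methylene end with the formal negative charge. On the alkyne, C8 carries a methyl group, and C6 carries a phenyl ring with fluorine in the ortho position.

Which bonds must form? C7-C6 forms and C2-C8 forms, two new bonds in all. The product holds a five-membered ring. The step drawn here, read from left to right, is a 1,3-dipolar cycloaddition of a nitrile ylide to an alkyne.

How easy should the addition be? The forecaster reasoned that the negative charge on C2 would make the dipole a strong nucleophile. It expected the aryl group to lower the empty orbital of the alkyne and to polarise the triple bond, which should give a good frontier orbital match. The ortho fluorine should help slightly. The fluorine and the methyl group should each cost a little in the approach. So the forecaster expected a low barrier.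

How much energy should the step release? The forecaster reasoned that two strong carbon-carbon sigma bonds would replace an alkyne pi bond and the delocalised pi system of the ylide. It expected the charge separation of the dipole to be quenched. The conjugated double bonds of the product should keep it well stabilised. So the forecaster expected a strongly downhill step.

How high, then, is the barrier? Here the level is ωB97M-V/def2-TZVP//B3LYP-D3(BJ)/def2-SVP in the gas phase, energies are told in electronic energy and a barrier is measured from the separated molecules, save where something else is named. The calculation finds a barrier of 8.2 kcal/mol at ωB97M-V/def2-TZVP//B3LYP-D3(BJ)/def2-SVP in the gas phase, in electronic energy, above the separated molecules. The blind forecast of 8.0 kcal/mol for the barrier in electronic energy above the separated molecules at ωB97M-V/def2-TZVP//B3LYP-D3(BJ)/def2-SVP in the gas phase turned out 0.2 kcal/mol too low, which counts as a hit.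

What do other levels give for the same saddle point? The barrier in electronic energy above the separated molecules in the gas phase, always with the saddle point and the minima on both sides as optimised at B3LYP-D3(BJ)/def2-SVP, comes to 5.0 kcal/mol at B3LYP-D3(BJ)/def2-SVP, 3.7 kcal/mol at B3LYP-D3(BJ)/6-31G(d), 7.4 kcal/mol at M06-2X/6-311+G(d,p) and 8.2 kcal/mol at ωB97M-V/def2-TZVP. Taken one at a time, from B3LYP-D3(BJ)/def2-SVP to B3LYP-D3(BJ)/6-31G(d)//B3LYP-D3(BJ)/def2-SVP the barrier, counted from the separated molecules, falls by 1.3 kcal/mol; both barriers are in electronic energy in the gas phase. From B3LYP-D3(BJ)/def2-SVP to M06-2X/6-311+G(d,p)//B3LYP-D3(BJ)/def2-SVP the barrier, counted from the separated molecules, rises by 2.4 kcal/mol; both barriers are in electronic energy in the gas phase.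

Where does the step lead? The path ends with a reaction energy of -89.9 kcal/mol at ωB97M-V/def2-TZVP//B3LYP-D3(BJ)/def2-SVP in the gas phase, in electronic energy, between the minima at the two ends of the path. The geometry's own level gives a reaction energy of -83.4 kcal/mol at B3LYP-D3(BJ)/def2-SVP in the gas phase, in electronic energy, between the minima at the two ends of the path. The step also has a reaction energy of -95.8 kcal/mol at ωB97M-V/def2-TZVP//B3LYP-D3(BJ)/def2-SVP in the gas phase, in electronic energy, between the separate, relaxed molecules of the two sides. The blind forecast of -68.0 kcal/mol for the reaction energy in electronic energy between the separate, relaxed molecules of the two sides at ωB97M-V/def2-TZVP//B3LYP-D3(BJ)/def2-SVP in the gas phase turned out 27.8 kcal/mol too high.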